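I start with what is drawn. One member runs `[CH2:4]=[O+:5][O-:8].N#Cc1ccc([CH:3]=[CH2:2])cc1>>N#Cc1ccc([C@H:3]2[CH2:4][O:5][O:8][CH2:2]2)cc1`. The other runs `[CH2:4]=[O+:5][O-:8].C[Si](C)(C)O[CH:3]=[CH2:2]>>C[Si](C)(C)O[C@H:3]1[CH2:4][O:5][O:8][CH2:2]1`. The three-atom partner `[CH2:4]=[O+:5][O-:8]` is the same in both, with O5 in the middle, between C4 and O8. C3 and C2 are the two carbons of the double bond. C2 is a bare methylene end in both members. The one change sits on C3, an atom that gains a bond. In one member C3 bears a benzene ring with a cyano group at the opposite ring position. In the other an oxygen links C3 to a trimethylsilyl group. Two bonds form: C4-C3 and O8-C2. C4-O5 and C3-C2 each drop to a single bond. The product is a five-membered ring with two adjacent oxygens.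

Now the forecast from the structures alone. The forecaster thought the aryl group would be well matched to this orientation. It reasoned that the ring and its cyano group would drain any charge building on C3. The forecaster expected the siloxy oxygen to make C2 nucleophilic. It reasoned that the nucleophilic O8 would then be sent to a nucleophilic carbon. That mismatch should work against the trimethylsiloxy member. The forecaster expected the 4-cyanophenyl member to have the lower barrier and put a size on the gap.

For the energies, energies are given in electronic energy at ωB97M-V/def2-TZVP//B3LYP-D3(BJ)/def2-SVP in the gas phase, unless something else is named, and a barrier is counted from the separated molecules. The blind forecast that the 4-cyanophenyl member would have the lower barrier holds: the barrier in electronic energy above the separated molecules at ωB97M-V/def2-TZVP//B3LYP-D3(BJ)/def2-SVP in the gas phase for the trimethylsiloxy member, -0.2 kcal/mol, is higher than that for the 4-cyanophenyl member, -3.9 kcal/mol. On the size, the blind forecast of 3.0 kcal/mol for the gap by which the 4-cyanophenyl member would lie below the other, both barriers taken in electronic energy above the separated molecules at ωB97M-V/def2-TZVP//B3LYP-D3(BJ)/def2-SVP in the gas phase, came out 0.7 kcal/mol too small, which counts as a hit. In the computed energies, the barrier in electronic energy above the separated molecules at ωB97M-V/def2-TZVP//B3LYP-D3(BJ)/def2-SVP in the gas phase of the trimethylsiloxy member lies 3.7 kcal/mol above that of the 4-cyanophenyl member. One more pair of barriers: the barrier in electronic energy above the separated molecules at B3LYP-D3(BJ)/def2-SVP in the gas phase for the 4-cyanophenyl member, -7.0 kcal/mol, is lower than that for the trimethylsiloxy member, -5.0 kcal/mol.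

Now I look inside the transition states. Both members have the exo shape. The bond orders are of Wiberg's kind, in the IAO basis and the charges are IAO charges, at B3LYP-D3(BJ)/def2-SVP. The group stands on C3. The bond to ask about is C4-C3. The share of its change in bond order that C4-C3 has made at the transition state of the trimethylsiloxy member, 27%, is larger than that at the transition state of the 4-cyanophenyl member, 19%. The other new bond is O8-C2. The two members are about the same in the share of its change in bond order that O8-C2 has made and the charge on O8, all at the transition state. I set the two new bonds against each other within each member. At the transition state of the 4-cyanophenyl member, O8-C2 and C4-C3 are about equally far along. At the transition state of the trimethylsiloxy member, C4-C3 and O8-C2 are about equally far along. On the position along the path, the transition state is early in both members. At the product end, the reaction energy in electronic energy between the separate, relaxed molecules of the two sides at ωB97M-V/def2-TZVP//B3LYP-D3(BJ)/def2-SVP in the gas phase for the 4-cyanophenyl member, -68.7 kcal/mol, is lower than that for the trimethylsiloxy member, -67.3 kcal/mol.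

Next I take the two carbons of the double bond, one at a time. The charge on C3 at the transition state of the trimethylsiloxy member, 0.05 e, is more positive than that at the transition state of the 4-cyanophenyl member, -0.18 e. The charge on C2 at the transition state of the trimethylsiloxy member, -0.26 e, is more negative than that at the transition state of the 4-cyanophenyl member, -0.19 e.

Does the charge on C2 go along with the barrier here?

In this pair the lower barrier in electronic energy above the separated molecules at ωB97M-V/def2-TZVP//B3LYP-D3(BJ)/def2-SVP in the gas phase goes with the less negative charge on C2 at the transition state.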